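Ring of the reacting atoms at the saddle point, for `C=C[N:9]=[N+:5]=[N-:2].CC/[CH:8]=[CH:3]/C>>C=C[N:9]1[N:5]=[N:2][C@@H:8](CC)[C@@H:3]1C`: N9, N5, N2, C8 and C3, five atoms. As drawn, from left to right, this step is a 1,3-dipolar cycloaddition of an azide to an alkene.

Reading the drawing before any energy. N9 carries the vinyl group, and that group stands unchanged on N9 in the product. In the azide, N5 has a formal plus charge and N2 a formal minus charge; the product as drawn has neither. On the other partner, C3 carries the methyl group and C8 the ethyl group, and each of these two carbons also has one hydrogen. Two bonds form, N9-C3 and N2-C8. C3-C8 drops to a single bond, and N9-N5 drops to a single bond. The product is a five-membered ring with its two nitrogen ends joined to the two former alkene carbons.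

The saddle point and the minima on both sides were optimised at B3LYP-D3(BJ)/def2-SVP. Every other level in these notes is a single point on those structures. Open questions for me: how high is the barrier at the geometry's own level, what is the reaction energy there, and how large is the shift at each other level? Each number below stays tied to its own level.

The setting, unless another is named: electronic energy, B3LYP-D3(BJ)/def2-SVP, the gas phase, with a barrier measured from the separated molecules.

Start at home, where the calculation gives a barrier that comes to 13.7 kcal/mol in electronic energy above the separated molecules at B3LYP-D3(BJ)/def2-SVP in the gas phase. For the whole step, the figure is a reaction energy of -32.1 kcal/mol in electronic energy between the separate, relaxed molecules of the two sides at B3LYP-D3(BJ)/def2-SVP in the gas phase.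

Next, the same functional with another basis set. What does the barrier come to now? Single points on the same structures yield a barrier that comes to 12.5 kcal/mol in electronic energy above the separated molecules at B3LYP-D3(BJ)/6-31G(d)//B3LYP-D3(BJ)/def2-SVP in the gas phase. The whole step carries a reaction energy of -33.7 kcal/mol in electronic energy between the separate, relaxed molecules of the two sides at B3LYP-D3(BJ)/6-31G(d)//B3LYP-D3(BJ)/def2-SVP in the gas phase. With B3LYP-D3(BJ)/def2-SVP as the reference, B3LYP-D3(BJ)/6-31G(d)//B3LYP-D3(BJ)/def2-SVP gives a barrier, counted from the separated molecules, that is 1.2 kcal/mol lower, in electronic energy in the gas phase.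

Now a second functional, on the basis set of the geometry. Here the saddle point sits at a barrier that comes to 13.8 kcal/mol in electronic energy above the separated molecules at PBE0-D3(BJ)/def2-SVP//B3LYP-D3(BJ)/def2-SVP in the gas phase. The step as a whole comes with a reaction energy of -39.7 kcal/mol in electronic energy between the separate, relaxed molecules of the two sides at PBE0-D3(BJ)/def2-SVP//B3LYP-D3(BJ)/def2-SVP in the gas phase. With B3LYP-D3(BJ)/def2-SVP as the reference, PBE0-D3(BJ)/def2-SVP//B3LYP-D3(BJ)/def2-SVP moves the barrier, counted from the separated molecules, by no more than 0.1 kcal/mol, in electronic energy in the gas phase: the two values count as about the same.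

Then a third functional, taken with three basis sets, beginning with the basis set of the geometry. The first of the three has a barrier that comes to 18.2 kcal/mol in electronic energy above the separated molecules at ωB97X-D/def2-SVP//B3LYP-D3(BJ)/def2-SVP in the gas phase. Its figure for the whole step is a reaction energy of -39.0 kcal/mol in electronic energy between the separate, relaxed molecules of the two sides at ωB97X-D/def2-SVP//B3LYP-D3(BJ)/def2-SVP in the gas phase. With B3LYP-D3(BJ)/def2-SVP as the reference, ωB97X-D/def2-SVP//B3LYP-D3(BJ)/def2-SVP gives a barrier, counted from the separated molecules, that is 4.5 kcal/mol higher, in electronic energy in the gas phase.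

Second basis set of this series: the saddle point stands at a barrier that comes to 19.3 kcal/mol in electronic energy above the separated molecules at ωB97X-D/6-311+G(d,p)//B3LYP-D3(BJ)/def2-SVP in the gas phase. The whole step comes with a reaction energy of -36.1 kcal/mol in electronic energy between the separate, relaxed molecules of the two sides at ωB97X-D/6-311+G(d,p)//B3LYP-D3(BJ)/def2-SVP in the gas phase. With B3LYP-D3(BJ)/def2-SVP as the reference, ωB97X-D/6-311+G(d,p)//B3LYP-D3(BJ)/def2-SVP gives a barrier, counted from the separated molecules, that is 5.6 kcal/mol higher, in electronic energy in the gas phase.

Last basis set of the series: the calculation arrives at a barrier that comes to 22.2 kcal/mol in electronic energy above the separated molecules at ωB97X-D/def2-TZVP//B3LYP-D3(BJ)/def2-SVP in the gas phase. For the whole step, there is a reaction energy of -32.7 kcal/mol in electronic energy between the separate, relaxed molecules of the two sides at ωB97X-D/def2-TZVP//B3LYP-D3(BJ)/def2-SVP in the gas phase. With B3LYP-D3(BJ)/def2-SVP as the reference, ωB97X-D/def2-TZVP//B3LYP-D3(BJ)/def2-SVP gives a barrier, counted from the separated molecules, that is 8.5 kcal/mol higher, in electronic energy in the gas phase.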